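Notes to self on `CC[C:4](=O)[NH:2][CH:9](N)[O:8]C>>[H]/[N:2]=[CH:9]\N.CC[C:4](=O)[O:8]C`. Start with what sits where in `CC[C:4](=O)[NH:2][CH:9](N)[O:8]C`. C4 is the carbonyl carbon of the amide: it carries an ethyl group, the carbonyl oxygen and N2. N2 has one hydrogen and links C4 to C9. C9 is a carbon with one hydrogen and three heteroatom neighbours: N2, a free amino group and the methoxy oxygen O8. O8 bears a methyl group.

Now the products. In `CC[C:4](=O)[O:8]C` the methoxy oxygen is attached to the carbonyl carbon, so C4-O8 forms. The acyl group has left nitrogen, so N2-C4 breaks. The methoxy group has left its old carbon, so C9-O8 breaks. In `[H]/[N:2]=[CH:9]\N` the bond C9-N2 rises to a double bond, and the amino group stays on C9. The ethyl group, the carbonyl oxygen and the hydrogen on N2 stay where they are drawn.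

The four reacting atoms are C4, N2, C9 and O8, and at the saddle point they form a ring of four atoms. The geometries of that saddle point and of the minima on both sides come from B3LYP-D3(BJ)/def2-SVP; every other level named below is a single point on those geometries.

Questions to carry along: how high is the barrier for this methoxy shift, and how does the number differ from level to level?

Convention before any energy: what follows is electronic energy at B3LYP-D3(BJ)/def2-SVP in the gas phase wherever nothing else is named, with each barrier counted from the minimum at the reactant end of the path.

For the climb, the optimisation level itself yields a 39.8 kcal/mol barrier in electronic energy above the minimum at the reactant end of the path at B3LYP-D3(BJ)/def2-SVP in the gas phase. The two ends of the path are linked by a reaction energy in electronic energy between the minima at the two ends of the path at B3LYP-D3(BJ)/def2-SVP in the gas phase that comes to 1.0 kcal/mol.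

Next, the same level with the dispersion term taken out, which on the same geometries yields a 39.9 kcal/mol barrier in electronic energy above the minimum at the reactant end of the path at B3LYP/def2-SVP//B3LYP-D3(BJ)/def2-SVP in the gas phase. On that term: at B3LYP-D3(BJ)/def2-SVP, in electronic energy, the D3(BJ) dispersion term moves the barrier, counted from the minimum at the reactant end of the path, by 0.1 kcal/mol, which counts as about the same. The ends of the path are then separated by a reaction energy in electronic energy between the minima at the two ends of the path at B3LYP/def2-SVP//B3LYP-D3(BJ)/def2-SVP in the gas phase that comes to -0.8 kcal/mol.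

Then the two levels of the other basis set, again on the same geometries. One of them has a 46.2 kcal/mol barrier in electronic energy above the minimum at the reactant end of the path at M06-2X/def2-TZVP//B3LYP-D3(BJ)/def2-SVP in the gas phase. For the shift, going from B3LYP-D3(BJ)/def2-SVP to M06-2X/def2-TZVP//B3LYP-D3(BJ)/def2-SVP, in electronic energy in the gas phase, raises the barrier, counted from the minimum at the reactant end of the path, by 6.4 kcal/mol. With it comes a reaction energy in electronic energy between the minima at the two ends of the path at M06-2X/def2-TZVP//B3LYP-D3(BJ)/def2-SVP in the gas phase that comes to 2.8 kcal/mol.

The remaining one has a 43.4 kcal/mol barrier in electronic energy above the minimum at the reactant end of the path at ωB97M-V/def2-TZVP//B3LYP-D3(BJ)/def2-SVP in the gas phase, along with a reaction energy in electronic energy between the minima at the two ends of the path at ωB97M-V/def2-TZVP//B3LYP-D3(BJ)/def2-SVP in the gas phase that comes to 2.2 kcal/mol. For the shift, going from B3LYP-D3(BJ)/def2-SVP to ωB97M-V/def2-TZVP//B3LYP-D3(BJ)/def2-SVP, in electronic energy in the gas phase, raises the barrier, counted from the minimum at the reactant end of the path, by 3.6 kcal/mol.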